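On the left of `CC(=O)N1[CH2:3][CH:1]=[C:8](c2cccc(F)c2)[CH2:5]1>>CC(=O)n1[cH:3][cH:1][c:8](-c2cccc(F)c2)[cH:5]1.[H][H]`, the two carbons that give up hydrogen, C3 and C5, are both bonded to the ring nitrogen, and that nitrogen carries the acetyl group. C5 is bonded to C8, which bears the fluorophenyl group, and C3 is bonded to C1, which is joined to C8 by the double bond of the five-membered ring. The step drawn here, read from left to right, is a loss of dihydrogen from a five-membered ring (a 1,4-elimination across the ring).

What must change? The bonds H3-C3 and C5-H5 break and H3-H5 forms. As drawn, C1-C8 drops to a single bond, while C3-C1 and C8-C5 each rise to a double bond, which leaves an aromatic five-membered ring.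

What might the structures alone lead one to expect? The forecaster pictured one cyclic flow of electrons around the ring. It reasoned that H3-C3 and C5-H5 would both be breaking at the saddle point, while only a weakly developed H3-H5 bond would compensate. The ring nitrogen should help slightly through its lone pair. The acetyl group should blunt that help by drawing the lone pair away. The fluorophenyl group on C8 would be a spectator. The forecaster reasoned that the trade of two bonds to hydrogen for one would be set against the gain of an aromatic ring. The forecaster argued that this gain should be small in a five-membered nitrogen ring. The acetyl group should reduce it further by competing for the lone pair. The products should therefore lie clearly uphill of the reactant.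

How high is the climb? What follows is electronic energy at ωB97M-V/def2-TZVP on geometries from B3LYP-D3(BJ)/def2-SVP in the gas phase, with each barrier counted from the reactant at its lowest located minimum, wherever nothing else is named. The calculation gives a barrier of 60.8 kcal/mol at ωB97M-V/def2-TZVP//B3LYP-D3(BJ)/def2-SVP in the gas phase, in electronic energy, above the reactant at its lowest located minimum. The blind forecast of 46.0 kcal/mol for the barrier in electronic energy above the reactant at its lowest located minimum at ωB97M-V/def2-TZVP//B3LYP-D3(BJ)/def2-SVP in the gas phase came out 14.8 kcal/mol too low.

Where else can the count begin? The minimum at the reactant end of the path is a starting point of its own, and from it the count comes to a barrier of 60.6 kcal/mol at ωB97M-V/def2-TZVP//B3LYP-D3(BJ)/def2-SVP in the gas phase, in electronic energy, above the minimum at the reactant end of the path.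

What do other levels make of the same saddle point? Level after level on the same structures (the saddle point and the minima on both sides, from B3LYP-D3(BJ)/def2-SVP), the barrier in electronic energy above the reactant at its lowest located minimum in the gas phase reads 58.1 kcal/mol at B3LYP-D3(BJ)/def2-SVP, 63.3 kcal/mol at M06-2X/6-31G(d), 57.8 kcal/mol at PBE0-D3(BJ)/def2-SVP, 62.9 kcal/mol at ωB97X-D/6-311+G(d,p) and 60.8 kcal/mol at ωB97M-V/def2-TZVP. Three shifts against the geometry's own level come next. For the first, set against B3LYP-D3(BJ)/def2-SVP, M06-2X/6-31G(d)//B3LYP-D3(BJ)/def2-SVP raises the barrier, counted from the reactant at its lowest located minimum, by 5.2 kcal/mol; both barriers are in electronic energy in the gas phase. For the second, set against B3LYP-D3(BJ)/def2-SVP, PBE0-D3(BJ)/def2-SVP//B3LYP-D3(BJ)/def2-SVP moves the barrier, counted from the reactant at its lowest located minimum, by 0.3 kcal/mol: the two values count as about the same; both barriers are in electronic energy in the gas phase. For the third, set against B3LYP-D3(BJ)/def2-SVP, ωB97X-D/6-311+G(d,p)//B3LYP-D3(BJ)/def2-SVP raises the barrier, counted from the reactant at its lowest located minimum, by 4.8 kcal/mol; both barriers are in electronic energy in the gas phase.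

What does a continuum medium change? Four solvent shifts come last. At B3LYP-D3(BJ)/def2-SVP, in electronic energy, a conductor-like polarizable continuum model of acetonitrile in place of the gas phase moves the barrier, counted from the reactant at its lowest located minimum, by 1.0 kcal/mol: the two values count as about the same; at B3LYP-D3(BJ)/def2-SVP, in electronic energy, the SMD (solvation model based on density) continuum model of acetonitrile in place of the gas phase moves the barrier, counted from the reactant at its lowest located minimum, by 0.6 kcal/mol: the two values count as about the same. At B3LYP-D3(BJ)/def2-SVP, in electronic energy, a conductor-like polarizable continuum model of toluene in place of the gas phase moves the barrier, counted from the reactant at its lowest located minimum, by 0.5 kcal/mol: the two values count as about the same; at B3LYP-D3(BJ)/def2-SVP, in electronic energy, the SMD (solvation model based on density) continuum model of toluene in place of the gas phase moves the barrier, counted from the reactant at its lowest located minimum, by 0.5 kcal/mol: the two values count as about the same.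

Where does the step lead? The path shows a reaction energy of 15.9 kcal/mol at ωB97M-V/def2-TZVP//B3LYP-D3(BJ)/def2-SVP in the gas phase, in electronic energy, between the minima at the two ends of the path. The geometry's own level gives a reaction energy of 14.8 kcal/mol at B3LYP-D3(BJ)/def2-SVP in the gas phase, in electronic energy, between the minima at the two ends of the path. The two sides show a reaction energy of 17.4 kcal/mol at ωB97M-V/def2-TZVP//B3LYP-D3(BJ)/def2-SVP in the gas phase, in electronic energy, between the separate, relaxed molecules of the two sides. The blind forecast of 10.0 kcal/mol for the reaction energy in electronic energy between the separate, relaxed molecules of the two sides at ωB97M-V/def2-TZVP//B3LYP-D3(BJ)/def2-SVP in the gas phase came out 7.4 kcal/mol too low.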